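What happens to the ring in `C[C@@H]1[CH2:2][CH2:1][C@@H:6]1[O:8]C>>C[C@@H]1[CH2:2][C@@H:6]1[CH2:1][O:8]C`, and how far does the barrier of this step depend on the kind of calculation?

The bonds to be made are C6-C2 and O8-C1, and the bonds to be broken are C1-C2 and O8-C6. In this step a carbon-carbon bond forms, a carbon-oxygen bond forms, a carbon-carbon bond breaks and a carbon-oxygen bond breaks; the steps of its class, steps that start from one molecule, taken from two public data sets and computed anew, all share this pattern of bonds between the same elements. The sorting looks at the changing bonds and at which of them share an atom, at nothing beyond in the molecule; the members hold up to 10 non-hydrogen atoms.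

The reactant is a cyclobutane, a four-membered carbon ring, with a methoxy group on one ring carbon and a methyl group on the neighbouring ring carbon. C6 is the ring carbon that bears the methoxy group through O8, and it keeps one hydrogen. O8 carries a methyl group besides C6. C1 and C2 are the two methylene carbons of the ring: C1 is bonded to C6, and C2 is bonded to the methyl-bearing carbon, which is also bonded to C6. Each new bond joins two atoms that share a neighbour in the reactant: O8 and C1 share C6, and C6 and C2 share C1 as well as the methyl-bearing carbon. At the saddle point the reacting atoms C1, C2, C6 and O8 form a ring of four atoms. The product has a three-membered carbon ring of C2, C6 and the methyl-bearing carbon; C6 now bears C1, and C1 bears O8, a methoxymethyl group on the new ring.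

On geometries from B3LYP-D3(BJ)/def2-SVP throughout: electronic energies in the gas phase, with barriers from the minimum at the reactant end of the path. The barrier of this step: 94.2 kcal/mol at B3LYP-D3(BJ)/def2-SVP; 99.4 kcal/mol at ωB97M-V/def2-TZVP; the move, +5.2 kcal/mol. For that change the class's median is +4.9 kcal/mol over 95 steps computed alike; eight of ten lie between +1.5 kcal/mol and +8.1 kcal/mol; this step lies inside that span. The barrier at ωB97M-V/def2-TZVP of a next step computed alike is estimated by its barrier at B3LYP-D3(BJ)/def2-SVP with the class's median added, give or take 3.4 kcal/mol: in the class itself that held for eight of ten or more of the steps. Left as it stands, this step's 94.2 kcal/mol at B3LYP-D3(BJ)/def2-SVP lies 5.2 kcal/mol from its barrier at ωB97M-V/def2-TZVP; adding the median gives 99.1 kcal/mol and leaves 0.3 kcal/mol: within the allowance. The 95 steps counted include this step.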